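Let us start with what you can read off the drawing. The reactant is `C[C@@H](O)CNC=O`, with labels `C[C@@H](O)[CH2:7][NH:4][CH:1]=[O:2]`. The nitrogen N4 carries one hydrogen, the formyl carbon C1 and the methylene carbon C7. C1 holds a hydrogen of its own and the double bond to O2. Next to C7 sits the stereocentre, which bears a hydroxyl group and a methyl group. The product is `[H]/[N:4]=[CH:1]/[O:2][CH2:7][C@@H](C)O`.

Which bonds must change? C7-N4 breaks and C7-O2 forms. On paper the double bond moves as well: N4-C1 rises to a double bond, and C1-O2 drops to a single bond. So one saturated carbon moves from nitrogen to oxygen, and the reacting atoms C7, N4, C1 and O2 make a ring of four atoms at the transition state.

What would one expect from the structures alone? The forecaster reasoned that C7 must be attacked from the front side while it bridges two atoms joined through C1, and it thought the orbital overlap in such an arrangement would be very poor. The forecaster argued that the conjugation of the amide would be given up on the way, so the barrier should be among the most demanding for a step of this kind. The hydroxyl and methyl groups were expected to stay spectators. The forecaster judged that the product should be less stable than the amide, so the transition state should be late. The forecaster pictured C7 partially bonded to both N4 and O2 at the saddle point, and it reasoned that the two changes would go together. A path in a single stage, with no intermediate, was expected.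

Now walk the path with me. Two conventions come before the numbers: energies are given in electronic energy at B3LYP-D3(BJ)/def2-SVP in the gas phase, unless something else is named, and a barrier is counted from the minimum at the reactant end of the path. Also, by bond order is meant the Wiberg bond order in the IAO basis.

Where do the two bonds at C7 stand a little way into the stretch? Look at both distances from C7: at 25% of the stretch of the path in which the bonds change the electronic energy at B3LYP-D3(BJ)/def2-SVP in the gas phase is 55.2 kcal/mol above the minimum at the reactant end of the path, with C7-O2 at 2.34 Å (bond order 0.08), C7-N4 at 2.01 Å (0.71).

How high is the top? The calculation gives a barrier of 70.6 kcal/mol in electronic energy above the minimum at the reactant end of the path at B3LYP-D3(BJ)/def2-SVP in the gas phase. Beside it stands a barrier of 71.1 kcal/mol in electronic energy above the minimum at the reactant end of the path at ωB97M-V/def2-TZVP//B3LYP-D3(BJ)/def2-SVP in the gas phase. On the height, the blind forecast of 63.0 kcal/mol for the barrier in electronic energy above the minimum at the reactant end of the path at B3LYP-D3(BJ)/def2-SVP in the gas phase came out 7.6 kcal/mol too low.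

Where on the path does that top lie? The calculation says that the transition state comes at 51% of the stretch of the path in which the bonds change. On the position, the blind forecast that the transition state would be late does not hold: judged by how far the bond changes have come, the transition state is central.

Do the two bonds at C7 keep pace? Each has its own midpoint: C7-N4 is half changed at 41% of the stretch of the path in which the bonds change, and C7-O2 is half changed at 58% of that stretch. On the sequence, the blind forecast that the two bonds would change together along the path does not hold: along the path C7-O2 lags behind C7-N4.

Next, go to the product end and look again at C7 and its two partners: at 97% of the stretch of the path in which the bonds change the electronic energy at B3LYP-D3(BJ)/def2-SVP in the gas phase is 33.4 kcal/mol above the minimum at the reactant end of the path, with C7-O2 at 1.63 Å (bond order 0.83), C7-N4 at 2.54 Å (0.04).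

One question remains: how many stages does the path have? On the shape, the blind forecast that the path would run in one stage holds: the path has a single stage.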